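Which bonds have to be made and broken in `C/[N:7]=[C:6](\c1ccc(C(F)F)cc1)[N:3]=[N+:4]=[N-:1]>>C[n:7]1[c:6](-c2ccc(C(F)F)cc2)[n:3][n:4][n:1]1`?

One bond has to be made, N7-N1, and the drawing marks no bond as broken outright; what goes with the new bond is a change in the bonds around C6. As drawn, from left to right, this step is an azide-tetrazole ring closure.

Let us take the reactant slowly, from its left end. A methyl group sits on N7, and a double bond joins N7 to C6. C6 carries two further substituents: a benzene ring and the azide chain. The benzene ring bears a difluoromethyl group at the position opposite C6. The azide chain N3, N4, N1 is drawn with two cumulated double bonds, a formal positive charge on N4 and a formal negative charge on N1. The two atoms that must meet are therefore N7, the imine nitrogen, and N1, the negatively charged end of the chain. Three atoms, N4, N3 and C6, stand between them.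

Closing N7-N1 makes a five-membered ring of one carbon and four nitrogens, a tetrazole drawn with no formal charges, in which N7 bears the methyl group and C6 bears the benzene ring. Written with alternating bonds, N7-C6 and N3-N4 drop to single bonds and C6-N3 rises to a double bond.

The geometries come from B3LYP-D3(BJ)/def2-SVP; the barriers, electronic energies in the gas phase, count from the reactant at its lowest located minimum. From M06-2X/def2-TZVP to ωB97M-V/def2-TZVP this step's barrier goes from 17.0 kcal/mol to 13.8 kcal/mol: by -3.2 kcal/mol. Among the 430 steps of its class computed alike the median move is -3.4 kcal/mol; between -3.6 kcal/mol and -2.9 kcal/mol lie eight of ten: this step lies inside that span. The barrier at ωB97M-V/def2-TZVP of a next step computed alike is estimated by its barrier at M06-2X/def2-TZVP with the class's median added, give or take 0.5 kcal/mol: eight of ten or more of the steps counted came within the allowance. This step's own barriers, 17.0 kcal/mol at M06-2X/def2-TZVP and 13.8 kcal/mol at ωB97M-V/def2-TZVP, differ by 3.2 kcal/mol; adding the median gives 13.6 kcal/mol and leaves 0.2 kcal/mol: within the allowance. This step belongs to the 430 steps counted.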